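The frontier orbital energies stand at the head of this case, once the two molecules have names: partner A is `F[C:9]Cl`, which bears C9, and partner B is `C[SiH:5](C)c1ccccc1Cl`, which bears Si5 and H5. The calculation places the HOMO of partner A at -7.6 eV at B3LYP-D3(BJ)/def2-SVP and the LUMO of partner A at -3.0 eV at B3LYP-D3(BJ)/def2-SVP. Partner B has the HOMO of partner B at -6.8 eV at B3LYP-D3(BJ)/def2-SVP and the LUMO of partner B at -0.8 eV at B3LYP-D3(BJ)/def2-SVP. The gap from the HOMO of partner A to the LUMO of partner B at B3LYP-D3(BJ)/def2-SVP, 6.8 eV, is larger than the gap from the HOMO of partner B to the LUMO of partner A at B3LYP-D3(BJ)/def2-SVP, 3.8 eV.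

The step as drawn is `F[C:9]Cl.C[SiH:5](C)c1ccccc1Cl>>C[Si:5](C)(c1ccccc1Cl)[C@@H:9](F)Cl`. As drawn, from left to right, this step is an insertion of a singlet carbene into the Si-H bond of a hydrosilane.

In partner A, C9 carries a fluorine atom and a chlorine atom. In partner B, Si5 carries two methyl groups, H5 and a chlorophenyl ring, whose chlorine sits on the ring carbon next to the one bonded to Si5. Two bonds form, C9-Si5 and C9-H5, and Si5-H5 breaks. In the product, C9 bears fluorine, chlorine, Si5 and the former H5. Do these three changes belong to a single stage of the path? How long is each bond at the saddle point, how far has each come, and which way does charge move between the partners?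

Along the path the bonds change in one stage. The saddle point has a single imaginary frequency of 277i cm-1, and in that motion C9-H5 makes up 64% of the stretching of the three forming and breaking bonds in the imaginary mode. Partner B enters with an Si5-H5 distance of 1.49 Å at the reactant end of the path. The optimised saddle structure has lengths of 2.25 Å for C9-Si5 and 1.71 Å for C9-H5 and 1.56 Å for Si5-H5 at the transition state. The path closes with a C9-Si5 distance of 1.92 Å at the product end of the path and a C9-H5 distance of 1.10 Å.

How far has each bond come at that structure? Charges are IAO charges and bond orders are Wiberg bond orders in the IAO basis, at B3LYP-D3(BJ)/def2-SVP. The saddle point has a C9-Si5 bond order of 0.37 at the transition state, a C9-H5 bond order of 0.34 and an Si5-H5 bond order of 0.58. In terms of progress, C9-Si5 has made 44% of its change in bond order, and C9-H5 has made 37% of its change in bond order. Likewise, Si5-H5 has made 37% of its change in bond order, and Si5-H5 and C9-H5 are about equally far along at the transition state. Across the set, on average the three forming and breaking bonds stand at 39% of their change in bond order at the transition state, and the saddle point is early.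

Now the charges on the three reacting atoms. They begin as 0.09 e on C9 at the reactant end of the path, 0.94 e on Si5 and -0.14 e on H5. At the saddle point they stand at 0.02 e on C9 at the transition state, 1.03 e on Si5 and -0.06 e on H5.

How high is the climb to this structure? The setting, unless another is named: electronic energy, ωB97M-V/def2-TZVP//B3LYP-D3(BJ)/def2-SVP, the gas phase, with a barrier measured from the complex of the two partners. In the calculation, keeping the structures of the saddle point and of the minima on both sides as B3LYP-D3(BJ)/def2-SVP gave them, the barrier in electronic energy above the complex of the two partners in the gas phase is 9.4 kcal/mol at B3LYP-D3(BJ)/def2-SVP, 10.6 kcal/mol at M06-2X/6-31G(d), 6.2 kcal/mol at PBE0-D3(BJ)/def2-SVP, 10.6 kcal/mol at ωB97X-D/def2-SVP and 9.8 kcal/mol at ωB97M-V/def2-TZVP.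

Where does the step end? The path arrives at a -67.4 kcal/mol reaction energy between the minima at the two ends of the path, in electronic energy at ωB97M-V/def2-TZVP//B3LYP-D3(BJ)/def2-SVP in the gas phase.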